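How far along its path does the saddle point of this step lie, and does the step go with the others of its class?

Let us begin with what the reacting atoms carry, and for that we need the step as drawn: `C/[N+:6]([CH2-:5])=[CH:4]\C.C[C:2]#[C:8]Br>>C[N:6]1[CH2:5][C:2](C)=[C:8](Br)[C@@H:4]1C`. In the molecule on the left, N6 carries a methyl group and a formal positive charge. N6 is joined by a single bond to C5, a methylene end with a formal negative charge, and by a double bond to C4. C4 carries one hydrogen and a methyl group. So the two carbon ends of this molecule differ: C5 has two hydrogens, while C4 has a hydrogen and a methyl group. In the other molecule, `C[C:2]#[C:8]Br`, a triple bond joins C2 and C8. C2 carries a methyl group and C8 carries a bromine atom, so the two ends of this triple bond differ as well.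

The step drawn here, read from left to right, is a 1,3-dipolar cycloaddition of an azomethine ylide to an alkyne.

Now take the bonds one at a time. Two bonds form, each between a carbon of one molecule and a carbon of the other. C4-C8 forms, and this new bond joins the carbon with the methyl group and hydrogen to the carbon with the bromine atom. C5-C2 forms, and this new bond joins the methylene end to the carbon with the methyl group. No bond breaks outright. C4-N6 drops to a single bond, and C8-C2 drops to a double bond.

Follow the atoms round the product, `C[C:2]1=[C:8](Br)[C@H:4](C)[N:6](C)[CH2:5]1`: N6 is bonded to C5, C5 to C2, C2 to C8, C8 to C4, and C4 back to N6, so a five-membered ring closes. The product as drawn has no formal charge. N6 keeps its methyl group and now has three single bonds. C2 and C8 keep the methyl group and the bromine atom, and these two carbons now share the ring's double bond. C4 keeps its hydrogen and its methyl group, and as drawn it is a stereocentre. C5 is a methylene group of the ring, between N6 and C2.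

At the saddle point, the reacting atoms form a ring of five atoms, and both forming bonds belong to it.

How far a bond has come means the share that it has made of its change in Wiberg bond order between the path's two ends; energies are electronic, at B3LYP-D3(BJ)/def2-SVP, in the gas phase, counted from the complex of the two partners. The step has a barrier of 1.6 kcal/mol and a reaction energy of -85.4 kcal/mol. At the saddle point C4-C8 measures 2.72 Å (bond order 0.11) and C5-C2 measures 2.74 Å (bond order 0.11). The 123 steps of its class, computed alike, have a median of 21% for how far the two forming bonds have come at the saddle point, and eight of ten lie between 15% and 23%; here it is 11% on the mean: this step lies under the lower end of that span. Up to a reaction energy of -67.2 kcal/mol, their median, these steps make up the more downhill half, with saddle points at a median of 19%; the other half at 22%: in this class the bonds have come less far at the saddle points of the more downhill steps; this step is of the more downhill half. Beside two other classes computed alike, from the most downhill on, each with its median reaction energy and the median of how far the bonds have come at its saddle points: this step's class, 123 steps: -67.2 kcal/mol, 21%; a propargyl Claisen-type [3,3]-sigmatropic rearrangement to an allene, 120 steps: -24.9 kcal/mol, 38%; a 1,5-shift of an acyl group between the two oxygens of an enol ester of a 1,3-dicarbonyl compound, 73 steps: +0.3 kcal/mol, 50%. Within 6 points of the median of this step's class: there lie eight of ten or more of its steps, and so much a next step of the class has to allow for; less far the more downhill that next step is.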